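`C#[C:7][O:1][CH:2](N)[O:3]C`

To the forecaster the step was a shift of the ethynyl group from one oxygen to the other, with all the reacting atoms tied into one small ring. The forecaster pictured C7 held roughly between O1 and O3 at the saddle point. That much was a reading of the reactant `C#[C:7][O:1][CH:2](N)[O:3]C` and of the two products, `N[CH:2]=[O:1]` and `C#[C:7][O:3]C`.

What the drawn structures say is plain enough. C2 carries an amino group, a hydrogen and two oxygens, O1 and O3. O1 bears the ethynyl carbon C7, and O3 bears a methyl group. Between reactant and products O3-C7 forms, O1-C7 breaks and C2-O3 breaks, while C2-O1 rises to a double bond. The four atoms O1, C2, O3 and C7 make up the ring of the transition state.

The forecaster reasoned that the amino group would push its lone pair toward C2 as the methoxy oxygen left. It thought that this push would make the C2-O3 cleavage the part of the change that the nitrogen helps along, so it expected that bond to be strongly stretched at the saddle point. The forecaster argued that the alkyne carbon could take up the lone pair of O3 while letting go of O1 in an almost ionic manner. It therefore expected O1-C7 to be stretched as well, though somewhat less than C2-O3. On the barrier, the forecaster held that these helps would ease a four-centre shift, but it judged that the small ring and the poorly supported methoxy fragment would still keep the climb high. The forecaster reasoned that an energy-releasing step with a high barrier should have a saddle point of central character.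

Now the geometry. The calculation gives O3-C7 at 1.55 Å and O1-C7 at 1.48 Å and C2-O3 at 1.75 Å at the transition state. Among the two breaking bonds, O1-C7 at the transition state, 1.48 Å, is shorter than C2-O3, 1.75 Å. For the two bonds that C7 holds to oxygen, O1-C7 at the transition state, 1.48 Å, is shorter than O3-C7, 1.55 Å.

A word on terms before the bonding is weighed: by bond order is meant the Wiberg bond order in the IAO basis, by charge the IAO charge, at B3LYP-D3(BJ)/def2-SVP on the data set's geometries. The calculation gives an O3-C7 bond order of 0.68 at the transition state, and for the carbonyl in the making it gives a C2-O1 bond order of 1.08. For the two breaking bonds, the bond order of O1-C7 at the transition state, 0.78, is larger than that of C2-O3, 0.49. On how far each bond has come: O3-C7 has made 58% of its change in bond order at the transition state, and O1-C7 has made 30% of its change in bond order. For the bond to the methoxy oxygen, C2-O3 has made 50% of its change in bond order. As an overall figure, on average the three forming and breaking bonds stand at 46% of their change in bond order. The calculation also gives a synchronicity of 0.83 at the transition state. The charges in the ring come out as 0.36 e on C2 at the transition state and -0.30 e on O3.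

The remaining question is how high the saddle point stands. On conventions: unless something else is named, an energy here is an electronic energy at B3LYP-D3/TZVP in the gas phase, and a barrier is counted from the reactant as the data set optimised it on its own. The energies are the RGD1 data set's own, at B3LYP-D3/TZVP; the set assigned the saddle point to this reaction with a trained classifier and reports no path followed from it at a DFT level; bond orders and charges are ours, at B3LYP-D3(BJ)/def2-SVP on the data set's geometries. The calculation gives a 57.5 kcal/mol barrier in electronic energy at B3LYP-D3/TZVP in the gas phase (above the reactant as the data set optimised it on its own). Between the two sides it gives a reaction energy of -3.8 kcal/mol in electronic energy at B3LYP-D3/TZVP in the gas phase (between the molecules of the two sides, each as the data set optimised it on its own). For the way back, formamide and the methyl ethynyl ether face a 61.3 kcal/mol reverse barrier in electronic energy at B3LYP-D3/TZVP in the gas phase (above the separate products, each as the data set optimised it on its own).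

That leaves the guesses, one at a time. On the height of the climb: the blind forecast of 42.0 kcal/mol for the barrier in electronic energy at B3LYP-D3/TZVP in the gas phase (above the reactant as the data set optimised it on its own) came out 15.5 kcal/mol too low. On the bond between O1 and the ethynyl carbon: the blind forecast of 1.95 Å for O1-C7 at the transition state came out 0.47 Å too long. On the bond between C2 and the methoxy oxygen: the forecast of 2.00 Å for C2-O3 came out 0.25 Å too long. On the character of the saddle point: the blind forecast that the transition state would be central holds: this is a central transition state.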